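`COC(=O)[C:8](C#N)=[N+:1]=[N-:9].CS[CH:3]=[CH2:2]`

Let us take this one slowly, and begin with the ring. Five atoms carry everything that happens: C8, N1 and N9 from the diazo compound `COC(=O)[C:8](C#N)=[N+:1]=[N-:9]`, and C2 and C3 from the vinyl sulfide `CS[CH:3]=[CH2:2]`. In the transition state these reacting atoms form a ring of five, and the ester carbonyl group is s-cis to the reacting C8-N1 double bond.

Look at what each atom carries. C8 holds a methyl ester group and a cyano group, and it is joined to N1, which is joined to the terminal N9. In the other partner C3 bears the methylthio group, and C2 is the methylene end.

Now read the product, `COC(=O)[C@@:8]1(C#N)[N:1]=[N:9][CH2:2][C@H:3]1SC`. Which bonds are new? C8-C3 forms, and N9-C2 forms. That closes the ring. Inside it, C8-N1 drops to a single bond and C3-C2 drops to a single bond. In the drawing the double bond now stands between the two nitrogen atoms.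

So you have questions to carry along the path. Where does the transition state lie? How high is it? How far has each of the two new bonds come at a given point?

Two conventions, then we walk. For the bonds, the bond orders are of Wiberg's kind, in the IAO basis and the charges are IAO charges. For the energies, barriers are counted from the complex of the two partners; unless something else is named they are given in electronic energy, in the gas phase, at B3LYP-D3(BJ)/def2-SVP.

Begin near the reactant end and look at the two gaps that have to close, carbon to carbon and nitrogen to carbon: at 25% of the stretch of the path in which the bonds change the electronic energy at B3LYP-D3(BJ)/def2-SVP in the gas phase is 19.8 kcal/mol above the complex of the two partners, with C8-C3 at 2.55 Å (bond order 0.13), N9-C2 at 2.20 Å (0.23).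

Where is the top? In the calculation the transition state lies at 44% of the stretch of the path in which the bonds change. And what does that say about its character? Here judged by how far the bond changes have come, the transition state is central. Is there any stop on the way? You can note that the path has a single stage.

How high is it, then? The computed path has a barrier in electronic energy above the complex of the two partners at B3LYP-D3(BJ)/def2-SVP in the gas phase that comes to 23.6 kcal/mol. On the same geometry, a second calculation finds a barrier in electronic energy above the complex of the two partners at ωB97M-V/def2-TZVP//B3LYP-D3(BJ)/def2-SVP in the gas phase that comes to 28.0 kcal/mol.

What of the two new bonds, each followed for itself? For the carbon-carbon bond, C8-C3 reaches half of its change at 61% of the stretch of the path in which the bonds change. For the nitrogen-carbon bond, N9-C2 reaches half of its change at 45% of that stretch.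

Now go past the top, toward the product. Keep your eye on the same two distances and on their bond orders, and read the energy beside them: at 74% of the stretch of the path in which the bonds change the electronic energy at B3LYP-D3(BJ)/def2-SVP in the gas phase is 12.5 kcal/mol above the complex of the two partners, with C8-C3 at 2.07 Å (bond order 0.60), N9-C2 at 1.64 Å (0.86).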